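Here is the step as drawn: `[Au+:7]<-1(<-[C:2]2N(CCN2c2c(C)cc(C)cc2C)c2c(cc(cc2C)C)C)<-[C:6](#[C:3]1C)c1c(c(-c2[n:1][nH]c(n(-c3ccc(cc3)O)c2=O)=O)cc(c1)Cl)[NH2:4]>>[Au:7]([C:6]1c2c([NH2+:4][C:3]=1C)c(cc(Cl)c2)-c1c(n(-c2ccc(cc2)O)c(=O)[nH][n:1]1)=O)<-[C:2]1N(CCN1c1c(cc(cc1C)C)C)c1c(cc(cc1C)C)C`. Arrows mark ligand atoms that lend electrons to the metal, and neighbouring carbons with arrows are held side-on as one unit. Walking in from the hydroxyphenyl end, that ring sits on a nitrogen of the azauracil, the ring that also holds N1 and carries two carbonyl groups. The azauracil is attached to a benzene ring carrying chlorine, the amine N4 with its H4, and the alkyne carbon C6. C6 is triply bonded to C3, which carries a methyl group. Both alkyne carbons sit on Au7, and C2 sits there too. The ligands on Au7 at the start include a dimesityl imidazolidinylidene carbene. The step is the closure of a five-membered ring by a neighbouring heteroatom on a gold-bound alkyne. By the drawing, C3-N4 forms while Au7-C3 breaks. The origin of both energies and geometries is the neural network potential OrbMol v2. The complex is a singly charged cation, treated without a counterion.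

The forecaster had the drawing, the kind of step, the method and a note on the starting form, but no number. The forecaster read the saturated carbene as a strong donor, leaving a linear gold centre that held the alkyne side-on and somewhat slipped, with C3 able to take some positive charge as gold slid onto C6. It judged N4 a poor nucleophile, its lone pair shared with a ring bearing chlorine and an electron-poor azauracil. It reasoned that the tight ring closure forced an awkward approach and a bent alkyne, and that with no base or proton shuttle the nitrogen had to end as a full ammonium centre, a costly outcome in the gas phase. From all this it expected a moderate barrier and a fairly late saddle point. It saw no pyrrole-type aromaticity in the product, yet it judged that a sigma bond replacing a pi bond, a strong gold-carbon sigma bond at C6, and a strong hydrogen bond from the ammonium hydrogens to N1 or a carbonyl oxygen promised a mildly exergonic step. At the transition state the forecaster pictured the new bond well advanced and the metal slipping toward C6.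

Now the calculation. OrbMol v2 imitates ωB97M-V/def2-TZVPD, and a small network trained at that level on similar steps corrected its electronic energies. Zero-point energy is left out of the electronic energies. Counting starts at the starting minimum, in gas-phase electronic energy. The closure has to cross a 17.8 kcal/mol barrier. The path was traced from one starting conformer. On the barrier the forecaster offered 15.0 kcal/mol, which is 2.8 kcal/mol too low. The second minimum sits 4.8 kcal/mol below the first. The guess for the end minus the start, -6.0 kcal/mol, was 1.2 kcal/mol too low. The profile also gives 22.6 kcal/mol for the reverse step.

Next, the geometry. At the saddle point C3-N4 is 2.28 Å, in the product form 1.51 Å. For C3-N4 at the saddle the guess was 1.98 Å, 0.30 Å too short. In the reactant form Au7-C3 is 2.25 Å, at the transition state 2.68 Å, in the product form 3.06 Å. For Au7-C3 at the saddle point the guess stood at 2.75 Å, 0.07 Å too long. In the reactant form Au7-C6 is 2.28 Å, at the transition state 2.08 Å, in the product form 2.04 Å. C6-C3 goes from 1.23 Å through 1.26 Å in the transition structure to 1.33 Å. The angle Au7-C6-C3 passes from 73° through 104° in the transition state to 129°. The angle C2-Au7-C6 is 177° both at the transition state and in the product form. The contact H4···N1 moves from 2.1 Å in the reactant form to 2.2 Å at the transition state and to 2.4 Å in the product form.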